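Let us put the step on the board: `N#Cc1cccc([N:8]=[N+:9]=[N-:2])c1.COC[C:5]#[CH:7]>>COC[c:5]1[n:8](-c2cccc(C#N)c2)[n:9][n:2][cH:7]1`. We start with what sits on the reacting atoms. At one end of the azide, N8 carries the benzene ring, and on that ring a cyano group stands meta to N8. N9 is the middle nitrogen, with no substituent, and N2 is the bare terminal nitrogen. On the alkyne, C5 carries the methoxymethyl group and C7 carries a hydrogen. As drawn, N8 meets C5 and N2 meets C7, and those two new bonds close the five-membered ring of the product. As drawn, from left to right, this step is a 1,3-dipolar cycloaddition of an azide to an alkyne.

Now, the calculation. The saddle point and the minima on both sides are optimised at B3LYP-D3(BJ)/def2-SVP, and every other level we discuss is a single point on those geometries. We have three questions on the board. How high is the barrier at the geometry's own level? What does each other level give for this saddle point? And what is the shift against the geometry's own level in each case?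

The setting, unless another is named: electronic energy, B3LYP-D3(BJ)/def2-SVP, the gas phase, with a barrier measured from the separated molecules. For the climb from the two molecules to the saddle point, we find a 9.2 kcal/mol barrier in electronic energy above the separated molecules at B3LYP-D3(BJ)/def2-SVP in the gas phase. Between the two sides of the reaction, we have a reaction energy of -74.3 kcal/mol in electronic energy between the separate, relaxed molecules of the two sides at B3LYP-D3(BJ)/def2-SVP in the gas phase.

We stay with the basis set of the geometry and take B3LYP/def2-SVP next. The saddle point now comes out with a 16.2 kcal/mol barrier in electronic energy above the separated molecules at B3LYP/def2-SVP//B3LYP-D3(BJ)/def2-SVP in the gas phase. With B3LYP-D3(BJ)/def2-SVP as the reference, B3LYP/def2-SVP//B3LYP-D3(BJ)/def2-SVP gives a barrier, counted from the separated molecules, that is 7.0 kcal/mol higher, in electronic energy in the gas phase. The two sides of the reaction come out with a reaction energy of -66.8 kcal/mol in electronic energy between the separate, relaxed molecules of the two sides at B3LYP/def2-SVP//B3LYP-D3(BJ)/def2-SVP in the gas phase.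

Two levels remain, and each carries a new functional and a new basis set, the same basis set in both. What do we get at PBE0-D3(BJ)/def2-TZVP? The single point on the saddle point yields a 13.6 kcal/mol barrier in electronic energy above the separated molecules at PBE0-D3(BJ)/def2-TZVP//B3LYP-D3(BJ)/def2-SVP in the gas phase. With B3LYP-D3(BJ)/def2-SVP as the reference, PBE0-D3(BJ)/def2-TZVP//B3LYP-D3(BJ)/def2-SVP gives a barrier, counted from the separated molecules, that is 4.4 kcal/mol higher, in electronic energy in the gas phase. For the two sides, the calculation arrives at a reaction energy of -76.1 kcal/mol in electronic energy between the separate, relaxed molecules of the two sides at PBE0-D3(BJ)/def2-TZVP//B3LYP-D3(BJ)/def2-SVP in the gas phase.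

And what do we get at ωB97X-D/def2-TZVP, on the very same structures? For the two sides, we now read a reaction energy of -72.4 kcal/mol in electronic energy between the separate, relaxed molecules of the two sides at ωB97X-D/def2-TZVP//B3LYP-D3(BJ)/def2-SVP in the gas phase. The saddle point comes with an 18.7 kcal/mol barrier in electronic energy above the separated molecules at ωB97X-D/def2-TZVP//B3LYP-D3(BJ)/def2-SVP in the gas phase. With B3LYP-D3(BJ)/def2-SVP as the reference, ωB97X-D/def2-TZVP//B3LYP-D3(BJ)/def2-SVP gives a barrier, counted from the separated molecules, that is 9.5 kcal/mol higher, in electronic energy in the gas phase.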